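Start with what sits on the reacting atoms in `[BH3-:8][NH3+:6].C[C:4](c1cccc(OC(F)(F)F)c1)=[O:5]>>[BH2:8][NH2:6].C[C@@H:4](c1cccc(OC(F)(F)F)c1)[OH:5]`. On the left stand two molecules. One is the amine borane, where boron B8 and nitrogen N6 are joined to each other and each carries three hydrogens: H8 is one of those on B8, and H6 is one of those on N6. As drawn, B8 bears a formal negative charge and N6 a formal positive one. No group other than hydrogen stands on either atom, so all the substitution in this step sits on the ketone side. In the ketone, the carbonyl carbon C4 bears a methyl group and a benzene ring, and O5 is doubly bonded to it. O5 carries nothing else. The ring has one substituent of its own, a trifluoromethoxy group, meta to the ring carbon joined to C4. An oxygen links that group to the ring, and the three fluorines stand on its carbon.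

As drawn, from left to right, this step is a transfer of two hydrogens from an amine borane to a carbonyl group.

Now walk through the changes atom by atom, as with any scheme in a notebook. H6 leaves N6, so the H6-N6 bond breaks, and the new H6-O5 bond forms at the carbonyl oxygen. H8 leaves B8, so the B8-H8 bond breaks, and the new H8-C4 bond forms at the carbonyl carbon. That makes two bonds that form and two that break, all in the same step and spread over both partners. The C4-O5 bond drops to a single bond. The product on the right is a secondary alcohol. C4 now bears four different groups: the methyl group, the substituted ring, the former H8 and the hydroxyl oxygen O5, and the product is drawn with one defined configuration at that centre. The methyl group, the ring and the trifluoromethoxy group appear unchanged in the alcohol.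

Now the bookkeeping on the boron side. The amine borane starts with six hydrogens, and the boron-nitrogen product has four, two on B8 and two on N6. The two missing hydrogens are H6 and H8, the pair found in the alcohol on O5 and C4. The formal charges of the starting drawing are gone: B8 and N6 are drawn neutral in the product, and they remain joined to each other.

How far a bond has come means the share that it has made of its change in Wiberg bond order between the path's two ends; energies are electronic, at B3LYP-D3(BJ)/def2-SVP, in the gas phase, counted from the complex of the two partners. 15.0 kcal/mol up to the saddle point, -11.6 kcal/mol from end to end of the path. The saddle point in numbers: H6-O5 1.32 Å (bond order 0.32), H8-C4 1.40 Å (bond order 0.41), H6-N6 1.17 Å (bond order 0.57) and B8-H8 1.36 Å (bond order 0.52). 39%: so far, on the mean, the four forming and breaking bonds have come at the saddle point; over 97 steps of the class, computed alike, the median is 38%, and the middle eight tenths run from 35% to 41%: this step lies inside that span. Of these steps the half with a reaction energy of -15.3 kcal/mol or under has its saddle points at a median of 38%, the other half at 39%: within a point of each other: in this class the two halves do not part; this step is of the less downhill half. The 87 classes computed alike, cut in three by their median reaction energies: in the most downhill third (-107.9 kcal/mol to -31.5 kcal/mol) the classes' saddle points lie at a median of 27%, in the middle third at 39%, in the third at the uphill end (-9.5 kcal/mol to +39.7 kcal/mol) at 51%; this step's class, at -15.3 kcal/mol, is of the middle third; for related steps textbooks know this direction, the more downhill the earlier the saddle point, as the Hammond postulate. A next step of this step's class has 3 points to allow for around the class's median: eight of ten or more of its steps keep within that.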